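Five atoms make up the ring in which the bonds change, and the methoxymethyl member draws them so: `C[N-:3][N+:5]#[C:1]c1ccc(F)cc1.COC[C:2]#[CH:8]>>COC[c:2]1[c:1](-c2ccc(F)cc2)[n:5][n:3](C)[cH:8]1`. C1, N5 and N3 form a chain in the fluorophenyl reactant, C2 and C8 are the two ends of the triple bond of the other reactant, and C1-C2 and N3-C8 are the two new bonds that close the ring.

The one change lies in that second reactant, where `[CH:8]#[C:2]COC` gives way to `[CH:8]#[C:2]C1CC1`. A cyclopropyl group takes the place of the methoxymethyl group on C2, an atom that gains a bond in the step itself. C8 keeps its hydrogen, and `C[N-][N+]#Cc1ccc(F)cc1` stays as it is in both members. What does this one exchange do to the barrier? What does it do at the transition state, to the bond on C2 and to the one at the other end of the triple bond?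

The barrier is the question to settle at once. What follows is electronic energy at ωB97M-V/def2-TZVP on geometries from B3LYP-D3(BJ)/def2-SVP in the gas phase, with each barrier counted from the separated molecules, wherever nothing else is named. From the methoxymethyl member to the cyclopropyl member the barrier in electronic energy above the separated molecules at ωB97M-V/def2-TZVP//B3LYP-D3(BJ)/def2-SVP in the gas phase goes up by 2.2 kcal/mol, from 6.1 kcal/mol to 8.3 kcal/mol.

Now the two transition states, each with its ring of five reacting atoms. By bond order is meant the Wiberg bond order in the IAO basis, by charge the IAO charge, at B3LYP-D3(BJ)/def2-SVP. The group stands on C2, and C1-C2 is the bond that forms there; N3-C8 forms on the other side of the ring. Which of the two has come further in each member? N3-C8 and C1-C2 are about equally far along at the transition state of the methoxymethyl member, and N3-C8 and C1-C2 are about equally far along at the transition state of the cyclopropyl member.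

Where do the two saddle points lie on the path from reactants to product? The transition state is early in both members.

What of the remainder of the ring, and of how evenly the bonds change? The two members are about the same in the mean share of their change in bond order that the two forming bonds have made, the charge on C1, the charge on N3, the charge on C8 and the synchronicity, all at the transition state.

The atom that carries the group is still open. What charge sits on it? The saddle points carry -0.08 e on C2 at the transition state of the methoxymethyl member and -0.06 e on C2 at the transition state of the cyclopropyl member.

Where does the step end? Each member closes its ring and comes to a product, `COCc1cn(C)nc1-c1ccc(F)cc1` for the methoxymethyl group and `Cn1cc(C2CC2)c(-c2ccc(F)cc2)n1` for the cyclopropyl group. The reaction energy in electronic energy between the separate, relaxed molecules of the two sides at ωB97M-V/def2-TZVP//B3LYP-D3(BJ)/def2-SVP in the gas phase for the methoxymethyl member, -115.8 kcal/mol, is lower than that for the cyclopropyl member, -112.5 kcal/mol.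

A second pair of barriers comes from the geometry optimisation itself: the barrier in electronic energy above the separated molecules at B3LYP-D3(BJ)/def2-SVP in the gas phase for the cyclopropyl member, 4.9 kcal/mol, is higher than that for the methoxymethyl member, 2.7 kcal/mol.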